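`FC(F)(F)[C:2]#[N+:4][O-:3].FC(F)(F)Oc1ccc([C:9]#[N:6])cc1>>FC(F)(F)Oc1ccc(-[c:9]2[o:3][n:4][c:2](C(F)(F)F)[n:6]2)cc1`

`[CH:2]#[N+:4][O-:3].FC(F)(F)Oc1ccc([C:9]#[N:6])cc1>>FC(F)(F)Oc1ccc(-[c:9]2[o:3][n:4][cH:2][n:6]2)cc1`

Taken from left to right as drawn, the one reaction is a 1,3-dipolar cycloaddition of a nitrile oxide to a cyano group and so is the other.

The single change between the two structures is one group: a trifluoromethyl group in the trifluoromethyl member, a hydrogen atom in the hydrogen member. On the left-hand side of each member stand two separate molecules. One is the nitrile oxide, a chain of three atoms in which C2 is triply bonded to N4 and N4 is singly bonded to O3, with a formal positive charge on N4 and a formal negative charge on O3. The other is the same in both members: a benzene ring that carries a cyano group, with C9 triply bonded to N6, and a trifluoromethoxy group para to it. On the right-hand side stands one molecule, in which C9, O3, N4, C2 and N6 make up a five-membered ring, and the benzene ring is bonded to C9. C2-N6 and O3-C9 are the two new bonds, and they close this ring. C2-N4 and N6-C9, triple bonds on the left-hand side, are double bonds in the ring on the right-hand side, and the formal charges on N4 and O3 are gone. The varied group stands on C2 on both sides, an atom whose bonds change: in the nitrile oxide C2 has N4 as its other neighbour, and in the ring C2 lies between N4 and N6.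

Gas phase and electronic energy are common to the four reaction energies; the four numbers rest on the structures optimised at B3LYP-D3(BJ)/def2-SVP; lower means more negative or less positive, and a lower member is named only where the two differ by more than 1.0 kcal/mol; for both members the reaction energy is taken between the separate, relaxed molecules of the two sides, right-hand side less left-hand side. The trifluoromethyl member has a reaction energy of -56.5 kcal/mol at B3LYP/def2-SVP, the hydrogen member one of -54.1 kcal/mol; the difference comes to 2.4 kcal/mol, and the lower value belongs to the trifluoromethyl member. At B3LYP-D3(BJ)/def2-SVP the reaction energy of the trifluoromethyl member is -60.8 kcal/mol and that of the hydrogen member -57.7 kcal/mol; the trifluoromethyl member's reaction energy is the lower of the two, by 3.1 kcal/mol. Subtracting the trifluoromethyl member's reaction energy from the hydrogen member's gives the energy of a formal exchange: the hydrogen member's reaction forwards, the trifluoromethyl member's backwards. The step from B3LYP/def2-SVP to B3LYP-D3(BJ)/def2-SVP changes the reaction energy of the trifluoromethyl member by -4.3 kcal/mol and that of the hydrogen member by -3.6 kcal/mol: the difference goes from +2.4 kcal/mol to +3.1 kcal/mol, a change of 0.7 kcal/mol. For 60 pairs from 45 reactions of the class, the median sizes are 4.4 kcal/mol for the shift of a reaction energy and 0.4 kcal/mol for the change of a difference; in eight pairs out of ten the change stays at 0.8 kcal/mol or less; of 38 pairs with a lower member at B3LYP/def2-SVP, that member is still the lower at B3LYP-D3(BJ)/def2-SVP in 38, the other one in none, and the call is too close in none; this pair was itself counted. If a further pair from the class is to be judged, the difference at B3LYP-D3(BJ)/def2-SVP can be put equal to the one at B3LYP/def2-SVP, a rule that is off by 0.8 kcal/mol or less eight times out of ten; in 38 of the 38 ranked pairs the lower member stays the same; single reaction energies are shifted at least twice as much, 4.4 kcal/mol against 0.4 kcal/mol in the median; the 0.8 kcal/mol reflects how the differences scatter, not how accurate either level is. For this pair the rule is off by 0.7 kcal/mol, a miss within the 0.8 kcal/mol that covers eight pairs in ten; and the trifluoromethyl member keeps the lower reaction energy from B3LYP/def2-SVP to B3LYP-D3(BJ)/def2-SVP.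

How often such an estimate holds was counted on some computed cases of the class; for further cases it may hold less often.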